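I begin with the ring: in `C=C/[CH:6]=[N+:2](/C)[O-:7].C1CC1[C:8]#[CH:3]>>C=C[C@H:6]1[N:2](C)[O:7][C:8](C2CC2)=[CH:3]1` the reacting atoms at the saddle point form a ring of five atoms, C6, N2, O7, C8 and C3. As drawn, from left to right, this step is a 1,3-dipolar cycloaddition of a nitrone to an alkyne.

I read the two partners. C6 carries the vinyl group and is double-bonded to N2. N2 holds a methyl group and a positive charge, and O7 on N2 carries the negative charge. C8 bears the cyclopropyl group, and C3 is the terminal alkyne carbon. Two bonds form: C6-C3 and O7-C8. C6-N2 drops to a single bond. C3-C8 is a triple bond on the left and a double bond on the right.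

I take the saddle point and the minima on both sides as optimised at B3LYP-D3(BJ)/def2-SVP. Every other level here is a single point on those geometries. How high is the barrier? How far does the number differ from level to level? What does the reaction energy come to at each level? The setting, unless another is named: electronic energy, B3LYP-D3(BJ)/def2-SVP, the gas phase, with a barrier measured from the separated molecules.

The calculation finds a barrier of 11.4 kcal/mol at B3LYP-D3(BJ)/def2-SVP in the gas phase, in electronic energy, above the separated molecules. The whole step comes out with a reaction energy of -42.8 kcal/mol at B3LYP-D3(BJ)/def2-SVP in the gas phase, in electronic energy, between the separate, relaxed molecules of the two sides.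

Now I hold the functional and change the basis set. Which barrier comes from the first single point? The computed value is a barrier of 10.6 kcal/mol at B3LYP-D3(BJ)/6-31G(d)//B3LYP-D3(BJ)/def2-SVP in the gas phase, in electronic energy, above the separated molecules. With B3LYP-D3(BJ)/def2-SVP as the reference, B3LYP-D3(BJ)/6-31G(d)//B3LYP-D3(BJ)/def2-SVP moves the barrier, counted from the separated molecules, by no more than 0.8 kcal/mol, in electronic energy in the gas phase: the two values count as about the same. Over the whole step this single point carries a reaction energy of -44.2 kcal/mol at B3LYP-D3(BJ)/6-31G(d)//B3LYP-D3(BJ)/def2-SVP in the gas phase, in electronic energy, between the separate, relaxed molecules of the two sides.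

And with the next basis set? Here I read a barrier of 16.1 kcal/mol at B3LYP-D3(BJ)/def2-TZVP//B3LYP-D3(BJ)/def2-SVP in the gas phase, in electronic energy, above the separated molecules. With B3LYP-D3(BJ)/def2-SVP as the reference, B3LYP-D3(BJ)/def2-TZVP//B3LYP-D3(BJ)/def2-SVP gives a barrier, counted from the separated molecules, that is 4.7 kcal/mol higher, in electronic energy in the gas phase. The product side comes in with a reaction energy of -35.7 kcal/mol at B3LYP-D3(BJ)/def2-TZVP//B3LYP-D3(BJ)/def2-SVP in the gas phase, in electronic energy, between the separate, relaxed molecules of the two sides.

Next I change the functional and return to the basis set of the geometry's level. What barrier comes from that single point? The single point stands at a barrier of 18.5 kcal/mol at B3LYP/def2-SVP//B3LYP-D3(BJ)/def2-SVP in the gas phase, in electronic energy, above the separated molecules. With B3LYP-D3(BJ)/def2-SVP as the reference, B3LYP/def2-SVP//B3LYP-D3(BJ)/def2-SVP gives a barrier, counted from the separated molecules, that is 7.1 kcal/mol higher, in electronic energy in the gas phase. For the whole step it has a reaction energy of -35.9 kcal/mol at B3LYP/def2-SVP//B3LYP-D3(BJ)/def2-SVP in the gas phase, in electronic energy, between the separate, relaxed molecules of the two sides.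

Two more levels remain. The next single point delivers a barrier of 13.5 kcal/mol at ωB97X-D/def2-SVP//B3LYP-D3(BJ)/def2-SVP in the gas phase, in electronic energy, above the separated molecules. With B3LYP-D3(BJ)/def2-SVP as the reference, ωB97X-D/def2-SVP//B3LYP-D3(BJ)/def2-SVP gives a barrier, counted from the separated molecules, that is 2.1 kcal/mol higher, in electronic energy in the gas phase. The step as a whole carries a reaction energy of -49.7 kcal/mol at ωB97X-D/def2-SVP//B3LYP-D3(BJ)/def2-SVP in the gas phase, in electronic energy, between the separate, relaxed molecules of the two sides.

The last single point on my list delivers a barrier of 14.9 kcal/mol at ωB97M-V/def2-TZVP//B3LYP-D3(BJ)/def2-SVP in the gas phase, in electronic energy, above the separated molecules. With B3LYP-D3(BJ)/def2-SVP as the reference, ωB97M-V/def2-TZVP//B3LYP-D3(BJ)/def2-SVP gives a barrier, counted from the separated molecules, that is 3.5 kcal/mol higher, in electronic energy in the gas phase. The whole step there comes out with a reaction energy of -46.7 kcal/mol at ωB97M-V/def2-TZVP//B3LYP-D3(BJ)/def2-SVP in the gas phase, in electronic energy, between the separate, relaxed molecules of the two sides.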